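Two molecules meet here, and there are two ways for them to join. Look at `CC/[CH:7]=[N+:2](/C)[CH2-:1]`. N2 carries a methyl group and a formal positive charge, and it has two carbon neighbours that can take up new bonds: C1, a methylene end with the formal negative charge, and C7, which bears an ethyl group and is drawn double-bonded to N2. Now look at `FC(F)[C:6]#[CH:5]`. Its triple bond runs between C5, which carries a hydrogen, and C6, which carries the difluoromethyl group. What can you read off straight away? Each end of the one molecule must find an end of the other, and two new carbon-carbon bonds form, closing a ring of five atoms that contains N2. Whichever way the ends pair, C7-N2 drops to a single bond, and C5-C6, triple in the alkyne, stands as a double bond in the ring.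

Which end goes to which? On the substituted carbon at unsubstituted carbon path, C7-C5 and C1-C6 form, and the product is `CC[C@@H:7]1[CH:5]=[C:6](C(F)F)[CH2:1][N:2]1C`, with the difluoromethyl group on the ring carbon joined to C1. On the substituted carbon at substituted carbon path, the pairing is crossed: C7-C6 and C1-C5 form, and the product is `CC[C@@H:7]1[C:6](C(F)F)=[CH:5][CH2:1][N:2]1C`, with the difluoromethyl group on the ring carbon joined to C7.

One convention for what comes next: by bond order is meant the Wiberg bond order in the IAO basis, at B3LYP-D3(BJ)/def2-SVP. Now you have three open questions. How far have the new bonds come at each transition state? What barrier does each path have? Can the two paths be told apart?

Follow the substituted carbon at unsubstituted carbon path to its saddle point, where the reacting atoms form a ring of five. Which of the two new contacts is the longer? C1-C6 at the transition state of the substituted carbon at unsubstituted carbon path, 2.61 Å, is longer than C7-C5, 2.55 Å. Does that put one new bond ahead of the other? At the transition state of the substituted carbon at unsubstituted carbon path, C7-C5 and C1-C6 are about equally far along.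

Now do the same for the crossed pairing. Which distance is the longer this time? C7-C6 at the transition state of the substituted carbon at substituted carbon path, 2.59 Å, is longer than C1-C5, 2.55 Å. And has either bond come further? At the transition state of the substituted carbon at substituted carbon path, C1-C5 and C7-C6 are about equally far along.

Now the energies. The level is ωB97M-V/def2-TZVP//B3LYP-D3(BJ)/def2-SVP in the gas phase, the energies are given in electronic energy and a barrier is counted from the separated molecules, unless something else is named. What barrier does each path show? The barrier in electronic energy above the separated molecules at ωB97M-V/def2-TZVP//B3LYP-D3(BJ)/def2-SVP in the gas phase on the substituted carbon at unsubstituted carbon path, -3.2 kcal/mol, and that on the substituted carbon at substituted carbon path, -3.6 kcal/mol, are about the same. How wide is the gap between them? The barrier in electronic energy above the separated molecules at ωB97M-V/def2-TZVP//B3LYP-D3(BJ)/def2-SVP in the gas phase of the substituted carbon at substituted carbon path and that of the substituted carbon at unsubstituted carbon path lie 0.4 kcal/mol apart, which counts as about the same. What, then, is the verdict on the fork? The substituted carbon at substituted carbon path and the substituted carbon at unsubstituted carbon path lie too close to name a winner.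

Next, what sets the two transition states apart? Take their place along the reaction: where does each saddle point sit between the two sides? The transition state is early in both paths. What else can you compare at those two points? The two paths are about the same in the mean share of their change in bond order that the two forming bonds have made and the synchronicity, all at the transition state.

Then go to the other end of each path. What does each ring product come to, counted from the two starting molecules? The reaction energy in electronic energy between the separate, relaxed molecules of the two sides at ωB97M-V/def2-TZVP//B3LYP-D3(BJ)/def2-SVP in the gas phase on the substituted carbon at unsubstituted carbon path, -91.8 kcal/mol, and that on the substituted carbon at substituted carbon path, -92.2 kcal/mol, are about the same.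

How far does the gap hang on the method? Compare for yourself: the barrier in electronic energy above the separated molecules at B3LYP-D3(BJ)/def2-SVP in the gas phase on the substituted carbon at unsubstituted carbon path, -6.6 kcal/mol, and that on the substituted carbon at substituted carbon path, -7.2 kcal/mol, are about the same.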